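`[NH:1]([C:6]([CH2:3]CN1CCC(Cc2ccc(F)cc2)CC1)=[O:7])[c:2]1[cH:5]c[nH]n1`

On the carbon side of the turning bond stand the carbonyl oxygen O7 and the methylene carbon C3; on the nitrogen side stand the hydrogen H1 and the ring carbon C2 of a pyrazole. C2 has the ring carbon C5 as one neighbour and a ring nitrogen as the other, and the remaining ring nitrogen bears a hydrogen. The whole molecule is `[NH:1]([C:6]([CH2:3]CN1CCC(Cc2ccc(F)cc2)CC1)=[O:7])[c:2]1[cH:5]c[nH]n1`. The geometries and energies are those of OrbMol v2, which is a neural network potential. From C3 a further methylene leads to the nitrogen of a piperidine ring, and the carbon opposite that nitrogen bears a benzyl group with fluorine at the para position. That tail hangs from the carbon end of the bond, with C3 as its link to the carbonyl group. The step is a rotation about the bond from carbon to nitrogen in an N-aryl amide.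

Start and end are drawn alike, and the drawing leaves the course between them open. Which group faces O7 at each end? How long is C6-N1 along the way? Does N1 keep its bonds in one plane throughout? Does the pyrazole ring stay put, or does it turn about N1-C2? What does the passage cost, and do the ends lie level?

The ends come first. At the outset C2 stands on the side of O7, and at the finish H1 does. The torsions trace the passage between them. The torsion O7-C6-N1-C2 goes from about 0° through -62° at the top to about 175°. At the top the torsion angle O7-C6-N1-H1 comes to 62°; it is about 180° at the outset and about 10° at the finish. At the top both groups on N1 lean toward O7, one on each face of the carbonyl plane. The bonds at the carbonyl carbon come next. At the top C6-N1 is 1.45 Å; it is 1.36 Å at the outset and 1.37 Å at the finish. C6-C3 is 1.50 Å at the top, against 1.52 Å at the outset and 1.52 Å at the finish. The shape at nitrogen follows. The angle sum at N1 goes from 360° at the outset to about 335° at the top and to 358° at the finish. Only one of the two ways over the top was calculated. N1-C2 turns as well on the way, and the twist about N1-C2 (zero when flat) moves from about 0° through about 45° at the top to about 55°.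

The energies remain. The measure is gas-phase electronic energy, from the starting minimum. The passage requires a barrier of 18.5 kcal/mol. The barrier belongs to a single starting conformer. The end lies 3.5 kcal/mol above the start, leaving 15.0 kcal/mol for the reverse step. OrbMol v2 imitates ωB97M-V in def2-TZVPD.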